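`C[N+:7]([B-:6](F)(F)[CH2:1][CH:5]=[CH2:9])=[C:4](C)C`

Notes on C9-C4 and C1-B6, the bond to make and the bond to break in `C[N+:7]([B-:6](F)(F)[CH2:1][CH:5]=[CH2:9])=[C:4](C)C>>C[N:7]([B:6](F)F)[C:4](C)(C)[CH2:9][CH:5]=[CH2:1]`.

As drawn, from left to right, this step is a transfer of the allyl group from boron to the imine carbon within the adduct of an allylborane with an imine, over a ring of six, giving an aminoborane.

Reading the drawing: C9 is the terminal methylene of the allyl group, and it has to join C4, the imine carbon, which carries two methyl groups. C1, the other end of the allyl group, is the methylene on B6, and it has to let go of boron, which also holds two fluorines and N7. N7 carries a methyl group. On the left, N7 is drawn with a plus charge and B6 with a minus charge; on the right, both are neutral. Around these, C5-C1 rises to a double bond, C9-C5 drops to a single bond and N7-C4 drops to a single bond. B6-N7 is drawn single on both sides.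

Open questions. How long are C9-C4 and C1-B6 at the saddle point? How far has each bond come there? What happens at N7, and does C4 take up electrons on the way? Where between the two ends does the saddle point lie, how high is the climb, and where does the step end?

The optimised saddle point has the reacting atoms in a ring of six, a chair, with C9-C4 at 2.06 Å and C1-B6 at 1.86 Å at the transition state. For scale, set these beside C1-B6 measuring 1.63 Å at the reactant end of the path and C9-C4 measuring 1.56 Å at the product end of the path.

Now the bond orders. The charges are IAO charges and the bond orders are of Wiberg's kind, in the IAO basis, at B3LYP-D3(BJ)/def2-SVP. The saddle point has a bond order of 0.46 for C9-C4 at the transition state and a bond order of 0.54 for C1-B6. C9-C4 stands at 48% of its change in bond order, and C1-B6 stands at 38% of its change in bond order. The two forming and breaking bonds have made 43% of their change in bond order on average, with a synchronicity of 0.88 at the transition state.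

The two bonds on N7 come next, with a bond order of 1.31 for N7-C4 at the transition state and a bond order of 0.90 for B6-N7. For the charge question, the calculation has C4 with a charge of 0.25 e at the reactant end of the path and C4 with a charge of 0.20 e at the transition state.

Position on the path: the saddle point is central, and the path has a single stage.

Now the energies. Here the level is ωB97M-V/def2-TZVP//B3LYP-D3(BJ)/def2-SVP in the gas phase, energies are told in electronic energy and a barrier is measured from the minimum at the reactant end of the path, save where something else is named. The climb comes out as a 14.5 kcal/mol barrier at ωB97M-V/def2-TZVP//B3LYP-D3(BJ)/def2-SVP in the gas phase, in electronic energy, above the minimum at the reactant end of the path. The step closes with a reaction energy of -15.2 kcal/mol at ωB97M-V/def2-TZVP//B3LYP-D3(BJ)/def2-SVP in the gas phase, in electronic energy, between the minima at the two ends of the path.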